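The forecaster's first thought on seeing `N=[C:9](N)[NH2:8]` and `C=[CH:2][N:7](C)O` was that this should be a plain swap of two carbon-nitrogen bonds inside a small ring of two carbons and two nitrogens. For my own bookkeeping, from the drawn structures: N7-C9 and C2-N8 form, C9-N8 and N7-C2 break, no hydrogen changes its place, and the products are `[H]/N=C(\N)N(C)O` and `C=CN`. The reacting atoms make a ring of four atoms at the transition state.

How the forecast got to its barrier. The forecaster reasoned that a four-centre exchange between closed-shell partners would have poor orbital overlap. It reasoned that both carbons would have to hold two partial bonds at once. The forecaster argued that C9 should give up the stabilisation from its three nitrogen neighbours at the transition state. The forecaster judged C2 to be a poor electrophile, and it thought that N8 would get no help from any acceptor group there. N7 was thought to be only a moderate nucleophile. From all this the forecaster expected a very high barrier.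

How it got to the look of the transition state. The forecaster reasoned that both sides of the equation hold the same kinds of molecule, so it expected the reaction energy to be close to zero. It concluded that the transition state should be central.

How it got to the two forming bonds. The forecaster thought that C9 would be the better electrophile of the two carbons, so it expected N7-C9 to be the shorter of the two new bonds. It expected C2-N8 to be somewhat longer.

The RGD1 data set gives the saddle point and the energies: electronic energies at B3LYP-D3/TZVP in the gas phase, each side as the set optimised it, each molecule on its own. Ours, on the set's geometries, are the bond orders (Wiberg, IAO basis) and the IAO charges, at B3LYP-D3(BJ)/def2-SVP. The set assigned the saddle point to this reaction with a trained classifier, and it reports no path followed from it at a DFT level.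

Geometry comes before energies in these notes. For the bond from the hydroxylamine nitrogen to the guanidine carbon, the optimised saddle point has N7-C9 measuring 1.56 Å at the transition state. On that length: the forecast of 1.60 Å for N7-C9 was 0.04 Å too long, which counts as a hit. The other new bond goes to the vinyl carbon, and the structure shows C2-N8 measuring 1.87 Å. The forecast of 1.75 Å for C2-N8 was 0.12 Å too short, which counts as a hit. For the two breaking bonds I note C9-N8 measuring 2.03 Å and N7-C2 measuring 1.56 Å.

Next, the bond orders, taken as each bond's share of its change. For the forming pair, N7-C9 has made 72% of its change in bond order, and C2-N8 has made 42% of its change in bond order. For the breaking pair, C9-N8 has made 71% of its change in bond order, and N7-C2 has made 29% of its change in bond order. Over the whole ring, the four forming and breaking bonds have made 54% of their change in bond order on average. As to where the saddle point stands between the two sides, the blind forecast that the transition state would be central holds: the saddle point is central.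

Now the energies. The two sides differ by a reaction energy that comes to 2.1 kcal/mol. For the back reaction the data set has a reverse barrier above the separate products that comes to 77.5 kcal/mol. In the forward direction the calculation finds a 79.5 kcal/mol barrier above the separate reactants. Against that number, the blind forecast of 80.0 kcal/mol for the barrier was 0.5 kcal/mol too high, which counts as a hit.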